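Put yourself where the forecaster stood. What could it see? You get the same view: the structures, the bonds that change, the level and the medium. What could it not see? Any number of the calculation. So start with the reaction as drawn: `CC[C:6](=[C:4]=[O:3])[C:9](C)=[O:7].C[C:8](C(F)(F)F)=[O:2]>>CC[C:6]1=[C:9](C)[O:7][C@:8](C)(C(F)(F)F)[O:2][C:4]1=[O:3]`. The step drawn here, read from left to right, is a [4+2] cycloaddition of an alpha-oxoketene with a carbonyl compound to a 1,3-dioxin-4-one. Partner A is `CC[C:6](=[C:4]=[O:3])[C:9](C)=[O:7]`, which bears O3, C4, C6, O7 and C9, and partner B is `C[C:8](=[O:2])C(F)(F)F`, which bears O2 and C8.

Now read the drawing with your finger. In partner A, run from O7 across C9 and C6 to C4: that is the four-atom stretch. Partner B brings two atoms, C8 and O2, and the trifluoromethyl group stands on C8. Two bonds form, O7-C8 and C4-O2. The product carries a six-membered ring. In that ring C4 keeps O3 as its carbonyl oxygen.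

What did the forecaster make of this? The forecaster reasoned that C4 would be strongly electrophilic because the cumulated carbonyl and the acyl group would both pull electron density from it. The ketone oxygen O2 should therefore be the natural atom to start. The forecaster argued that the trifluoromethyl group would make O2 a poorer donor and C8 a much better acceptor for O7. These two effects were expected to pull in opposite directions. The forecaster expected C4-O2 to lead at the transition state, with O7-C8 not far behind.

And the height of the climb? The forecaster judged that the electrophilic ketone should hold the barrier down despite its deactivated oxygen. The last question was the look of the transition state. The forecaster pictured both bonds partly formed and neither near its final length. The transition state should then be central, in the middle of the path.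

Now you can open the calculation. Energies are given in electronic energy at ωB97M-V/def2-TZVP//B3LYP-D3(BJ)/def2-SVP in the gas phase, unless something else is named, and a barrier is counted from the complex of the two partners. For the step as a whole, the calculation gives a -24.6 kcal/mol reaction energy in electronic energy between the minima at the two ends of the path at ωB97M-V/def2-TZVP//B3LYP-D3(BJ)/def2-SVP in the gas phase. What about the climb itself? It comes out as a 13.6 kcal/mol barrier in electronic energy above the complex of the two partners at ωB97M-V/def2-TZVP//B3LYP-D3(BJ)/def2-SVP in the gas phase. The blind forecast of 13.0 kcal/mol for the barrier in electronic energy above the complex of the two partners at ωB97M-V/def2-TZVP//B3LYP-D3(BJ)/def2-SVP in the gas phase came out 0.6 kcal/mol too low, which counts as a hit.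

Next, the two new bonds. For scale, keep in mind O7-C8 at 1.42 Å at the product end of the path and C4-O2 at 1.38 Å. The optimised structure has O7-C8 at 2.07 Å at the transition state. The forecast of 2.15 Å for O7-C8 came out 0.08 Å too long, which counts as a hit. The same structure has C4-O2 at 2.08 Å. The forecast of 1.85 Å for C4-O2 came out 0.23 Å too short.

What does it cost each partner to take up that shape? The electronic distortion energy of partner A at B3LYP-D3(BJ)/def2-SVP in the gas phase, 14.6 kcal/mol, is larger than that of partner B, 4.8 kcal/mol. Between the two distorted partners you then find an electronic interaction energy of -17.6 kcal/mol between the two distorted partners at the transition state at B3LYP-D3(BJ)/def2-SVP in the gas phase. The saddle point itself is marked by a single imaginary frequency of 192i cm-1.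

How far have the bonds come? By bond order is meant the Wiberg bond order in the IAO basis, by charge the IAO charge, at B3LYP-D3(BJ)/def2-SVP. The computed structure has a bond order of 0.22 for O7-C8 at the transition state and a bond order of 0.21 for C4-O2. Look also inside the partners. Partner A carries a bond order of 1.21 for C9-C6, a bond order of 1.58 for O7-C9 and a bond order of 1.42 for C6-C4. Partner B carries a bond order of 1.63 for C8-O2. Back to the new bonds: O7-C8 stands at 23% of its change in bond order, and C4-O2 stands at 20% of its change in bond order. On average the two forming bonds stand at 22% of their change in bond order.

And the course of the path? The path runs in one stage, and along the path O7-C8 and C4-O2 change together. At the transition state, O7-C8 and C4-O2 are about equally far along. Where, then, does the saddle point stand on that path? The blind forecast that the transition state would be central does not hold: the transition state is early.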